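The reactant `CO[C@@H:9]1[C:2](=O)[CH:5]=[C:8]1Cc1ccccc1` has a four-membered ring of carbon atoms. In that ring C2 carries the ketone oxygen, and C9 carries a methoxy group and a hydrogen. C8 carries a benzyl group, and C5 carries a hydrogen and is double-bonded to C8. C2 and C9 are joined by a plain single bond.

What is drawn from these atoms? The reaction reads `CO[C@@H:9]1[C:2](=O)[CH:5]=[C:8]1Cc1ccccc1>>CO/[CH:9]=[C:8](\Cc1ccccc1)[CH:5]=[C:2]=O`. As drawn, from left to right, this step is an electrocyclic ring opening of a cyclobutenone to a vinylketene.

Which bonds have to change to get there? C2-C9 breaks, so the ring is gone. C5-C8 drops to a single bond, C8-C9 rises to a double bond, and C2-C5 rises to a double bond. In the drawn product `CO/[CH:9]=[C:8](/[CH:5]=[C:2]=O)Cc1ccccc1` the methoxy group stays on C9 and the benzyl group stays on C8, while C2 is the ketene carbon, bound to oxygen and to C5.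

What would one expect from these structures alone? The forecaster expected a thermally accessible barrier, and it reasoned that the methoxy group on C9 should lower that barrier somewhat by stabilising the partly broken bond. The forecaster reasoned that the gain from opening the ring should roughly balance the loss of a sigma bond, so the transition state should sit midway. The forecaster reasoned that the bond breaking and the rotations of the ring ends should run through a single saddle.

Now to the calculation. Energies are given in electronic energy at B3LYP-D3(BJ)/def2-SVP in the gas phase, unless something else is named, and a barrier is counted from the minimum at the reactant end of the path. Bond orders are Wiberg bond orders in the IAO basis.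

The bond to watch on the climb is C2-C9. At 24% of the stretch of the path in which the bonds change the electronic energy at B3LYP-D3(BJ)/def2-SVP in the gas phase is 11.6 kcal/mol above the minimum at the reactant end of the path, with C2-C9 at 1.72 Å (bond order 0.79).

Where does the transition state lie? The transition state lies at 61% of the stretch of the path in which the bonds change. The blind forecast that the transition state would be central holds: judged by how far the bond changes have come, the transition state is central.

How high is the transition state? The path has a barrier in electronic energy above the minimum at the reactant end of the path at B3LYP-D3(BJ)/def2-SVP in the gas phase that comes to 21.7 kcal/mol. Beside it stands a barrier in electronic energy above the minimum at the reactant end of the path at ωB97M-V/def2-TZVP//B3LYP-D3(BJ)/def2-SVP in the gas phase that comes to 25.7 kcal/mol. For the height, the blind forecast of 25.0 kcal/mol for the barrier in electronic energy above the minimum at the reactant end of the path at B3LYP-D3(BJ)/def2-SVP in the gas phase was 3.3 kcal/mol too high.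

In how many stages do the bonds change? The blind forecast that the path would run in one stage holds: along the path the bonds change in one stage.

Beyond the saddle, C2-C9 is the bond to read again. At 96% of the stretch of the path in which the bonds change the electronic energy at B3LYP-D3(BJ)/def2-SVP in the gas phase is 9.4 kcal/mol above the minimum at the reactant end of the path, with C2-C9 at 2.48 Å (bond order 0.09). At 96% of that stretch the path is not yet at its end: the energy there lies 13.0 kcal/mol above the minimum at the product end of the path. The step has a reaction energy in electronic energy between the minima at the two ends of the path at B3LYP-D3(BJ)/def2-SVP in the gas phase that comes to -3.6 kcal/mol.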